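How high a barrier stands between this aryl radical and its closed ring? The step as drawn is `O(c1c(CCCCn2cccc2)cc2[nH]c3c(c4c(c(c3)-c3c(cccc3)Cl)C(=O)NC4=O)c2[c:9]1)C[CH:2]=[CH2:4]>>c12cc(-c3ccccc3Cl)c3C(NC(c3c1c1c([nH]2)cc(CCCCn2cccc2)c2[c:9]1[CH2:4][CH:2]CO2)=O)=O`. What happens here is a closure of a six-membered ring by an aryl radical at an allyl group. In the reactant the radical centre is C9, a ring carbon with one neighbour bearing the allyl ether oxygen and the other at a ring fusion. That oxygen-bearing carbon is bonded in turn to a ring carbon carrying a four-carbon chain that ends in a pyrrole nitrogen. In the allyl group, C4 is the terminal methylene carbon of the double bond, and C2 is attached to the methylene carbon on the oxygen. One bond forms, C4-C9, and no bond is drawn as breaking. C4-C2 becomes a single bond, and C2 carries the radical in the product. The new ring takes in the ether oxygen and its methylene carbon. How long is the forming bond at the saddle point, and how far has the double bond stretched there? The transition state has C4-C9 at 2.30 Å at the transition state, beside a C4-C2 distance of 1.35 Å at the saddle. The double bond of the allyl group appears on either side as C4-C2 at 1.32 Å at the path's start and as C4-C2 at 1.49 Å at the path's product end. In the finished ring the new bond stands as C4-C9 at 1.51 Å at the product end. The energies below stand in the setting: gas-phase electronic energy, with barriers counted from the path's first minimum. The geometries and energies were produced by OrbMol v2, a neural network potential. What does the closure cost? The calculation returns a barrier that comes to 6.1 kcal/mol. And where does the step finish? Closing the ring comes with a -34.2 kcal/mol reaction energy from the first minimum to the last. The path began from a single starting conformer. The potential approximates ωB97M-V with def2-TZVPD.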